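`Cl[C:1]1=[CH:9]C[CH:5]=[CH:7]1.O=C[C:8](Cl)=[CH2:4]`

Let us put the bonds on the board before anything else. C9-C4 forms and C5-C8 forms; these are the two new bonds between the partners. Inside the ring of the diene, C9-C1 drops to a single bond and C7-C5 drops to a single bond, while C1-C7 rises to a double bond. In the other partner, C4-C8 drops to a single bond.

Now the molecules. We have the diene `Cl[C:1]1=[CH:9]C[CH:5]=[CH:7]1`, a five-membered carbon ring with a chlorine on C1, and we have `O=C[C:8](Cl)=[CH2:4]`, where C8 carries both a chlorine and the aldehyde group and C4 is a methylene end. They join to give the bicyclic product `O=C[C@:8]1(Cl)[C@H:5]2C[C@H:9]([C:1](Cl)=[CH:7]2)[CH2:4]1`. At the saddle point the reacting atoms form a ring of six atoms, the arrangement is endo, and the aldehyde partner is s-cis. The saddle point and the minima on both sides are optimised at B3LYP-D3(BJ)/def2-SVP in the gas phase; every other level is a single point on those structures.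

What do we want to know? How high is the barrier at the level of the geometry? What does each of the other three levels do to that number? And what does the reaction energy come to at each of them?

Here we need a convention for the energies: barriers are counted from the separated molecules; unless something else is named they are given in electronic energy, in the gas phase, at B3LYP-D3(BJ)/def2-SVP.

We take the shifts and then the barriers. For the second level on our list, in electronic energy in the gas phase, the change from B3LYP-D3(BJ)/def2-SVP to M06-2X/def2-TZVP//B3LYP-D3(BJ)/def2-SVP raises the barrier, counted from the separated molecules, by 6.7 kcal/mol. Next we turn to the third level, where in electronic energy in the gas phase, the change from B3LYP-D3(BJ)/def2-SVP to ωB97X-D/def2-SVP//B3LYP-D3(BJ)/def2-SVP raises the barrier, counted from the separated molecules, by 5.1 kcal/mol. For the fourth level, in electronic energy in the gas phase, the change from B3LYP-D3(BJ)/def2-SVP to ωB97X-D/def2-TZVP//B3LYP-D3(BJ)/def2-SVP raises the barrier, counted from the separated molecules, by 8.8 kcal/mol.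

Now the barriers themselves, in the same order. In the calculation, the barrier in electronic energy above the separated molecules in the gas phase, always with the saddle point and the minima on both sides as optimised at B3LYP-D3(BJ)/def2-SVP, comes to 3.1 kcal/mol at B3LYP-D3(BJ)/def2-SVP, 9.7 kcal/mol at M06-2X/def2-TZVP, 8.2 kcal/mol at ωB97X-D/def2-SVP and 11.9 kcal/mol at ωB97X-D/def2-TZVP.

The reaction energies get their own corner of the board. At the level of the geometry we write down a -29.9 kcal/mol reaction energy in electronic energy between the separate, relaxed molecules of the two sides at B3LYP-D3(BJ)/def2-SVP in the gas phase. Then comes a -28.7 kcal/mol reaction energy in electronic energy between the separate, relaxed molecules of the two sides at M06-2X/def2-TZVP//B3LYP-D3(BJ)/def2-SVP in the gas phase. Beneath it stands a -35.4 kcal/mol reaction energy in electronic energy between the separate, relaxed molecules of the two sides at ωB97X-D/def2-SVP//B3LYP-D3(BJ)/def2-SVP in the gas phase. The final entry is a -29.1 kcal/mol reaction energy in electronic energy between the separate, relaxed molecules of the two sides at ωB97X-D/def2-TZVP//B3LYP-D3(BJ)/def2-SVP in the gas phase.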